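Let us put the reaction on the board: `N[C:9](=O)[OH:5].CO[CH2:6]C>>CO[CH:6](C)[C:9](N)=O.[OH2:5]`. The forecaster reasoned that nothing would assist this step. No base would be there to take the proton, and no acid would be there to protonate the leaving hydroxyl. It reasoned that all the bond changes would have to happen in one motion, within a single four-membered ring of atoms. To the forecaster, such a cyclic exchange would be among the hardest kinds of single step. The amino group on C9 should ease the departure of O5 somewhat, and the methoxy group on C6 should make the loosening of C6-H6 less costly. Even so, the forecaster expected a barrier of the kind an unassisted four-centre coupling would carry. The forecaster judged that the bonds lost and the bonds gained would roughly balance, so the transition state should sit near the middle of the path. It pictured C9-O5 stretched but unsevered at that point, and H6-O5 should still be long there.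

Now we go back to the drawing and read it slowly. C6 carries the methoxy oxygen, a methyl group, H6 and one further hydrogen. C9 carries the amino group, a carbonyl oxygen and O5. C6-H6 and C9-O5 break, while C6-C9 and H6-O5 form. For the two molecules we keep two names: partner A is `C[CH2:6]OC`, which bears C6 and H6, and partner B is `N[C:9](=O)[OH:5]`, which bears O5 and C9. We ask the calculation how the change unfolds, and there the path runs in one stage.

We take the two breaking bonds, one at a time. On the ether, C6-H6 starts from a C6-H6 distance of 1.10 Å at the reactant end of the path and stands at a C6-H6 distance of 1.38 Å at the transition state. On the acid, the calculation has a C9-O5 distance of 1.34 Å at the reactant end of the path, and then a C9-O5 distance of 1.84 Å at the transition state. The forecast of 1.95 Å for C9-O5 is 0.11 Å longer than the calculated value and counts as a hit. Let us move along the ring to the oxygen, where the optimised structures have an H6-O5 distance of 0.97 Å at the product end of the path and an H6-O5 distance of 1.28 Å at the transition state. The forecast of 1.30 Å for H6-O5 is 0.02 Å longer than the calculated value and counts as a hit. The remaining side of the ring is C6-C9, and here we write down a C6-C9 distance of 1.54 Å at the product end of the path and a C6-C9 distance of 2.07 Å at the transition state.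

Lengths of four different kinds of bond sit awkwardly side by side on a board. Now we turn to bond orders, and the bond orders are of Wiberg's kind, in the IAO basis and the charges are IAO charges, at B3LYP-D3(BJ)/def2-SVP. For the pair that forms, the bond order of C6-C9 at the transition state, 0.33, and that of H6-O5, 0.34, are about the same. For the pair that breaks, the bond order of C6-H6 at the transition state, 0.34, is smaller than that of C9-O5, 0.41. Each bond can also be placed on its own scale. On the forming side, C6-C9 has covered 36% of the way to its product bond order at the transition state, and H6-O5 has covered 40% of the way to its product bond order. On the breaking side, C6-H6 has covered 64% of the way to its product bond order, and C9-O5 has covered 63% of the way to its product bond order. On average the four forming and breaking bonds stand at 50% of their change in bond order. As to where the saddle point lies along the path, the blind forecast that the transition state would be central holds: the transition state is central.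

Let us follow the four ring atoms through their charges, from the reactant end onward. H6 carries 0.13 e on H6 at the reactant end of the path, then 0.29 e on H6 at the transition state. O5 has -0.51 e on O5 at the reactant end of the path, then -0.67 e on O5 at the transition state. At C9 we find 0.59 e on C9 at the reactant end of the path, then 0.51 e on C9 at the transition state. C6 shows -0.03 e on C6 at the reactant end of the path, then -0.04 e on C6 at the transition state.

That brings us to energies, and unless something else is named, an energy here is an electronic energy at ωB97M-V/def2-TZVP on geometries from B3LYP-D3(BJ)/def2-SVP in the gas phase, and a barrier is counted from the complex of the two partners. We begin with the orbitals of the two partners, where the gap from the HOMO of partner B to the LUMO of partner A at B3LYP-D3(BJ)/def2-SVP, 9.1 eV, is larger than the gap from the HOMO of partner A to the LUMO of partner B at B3LYP-D3(BJ)/def2-SVP, 8.1 eV. Then we pull the saddle point apart into its two pieces and ask what each partner pays. The electronic distortion energy of partner B at B3LYP-D3(BJ)/def2-SVP in the gas phase, 54.8 kcal/mol, is larger than that of partner A, 30.7 kcal/mol. The 30.7 kcal/mol of electronic energy to distort partner A, the 54.8 kcal/mol of electronic energy to distort partner B and the electronic interaction energy of -3.3 kcal/mol between them add up to the barrier of 82.2 kcal/mol in electronic energy above the separated molecules at B3LYP-D3(BJ)/def2-SVP in the gas phase. Next we compare the two ends of the path, and the calculation has a reaction energy of 11.2 kcal/mol in electronic energy between the minima at the two ends of the path at ωB97M-V/def2-TZVP//B3LYP-D3(BJ)/def2-SVP in the gas phase. That leaves the height of the saddle point itself, and here we arrive at a barrier in electronic energy above the complex of the two partners at ωB97M-V/def2-TZVP//B3LYP-D3(BJ)/def2-SVP in the gas phase that comes to 98.5 kcal/mol. The blind forecast of 62.0 kcal/mol for the barrier in electronic energy above the complex of the two partners at ωB97M-V/def2-TZVP//B3LYP-D3(BJ)/def2-SVP in the gas phase lies 36.5 kcal/mol under the calculated value.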